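`[H]/[N:4]=[CH:5]/[C:9](C)=[CH:7]/N.[H][H]`

I start with the ring. At the saddle point the reacting atoms form a ring of six: Ha, Hb, N4, C5, C9 and C7. What feeds it? One partner is `[H]/[N:4]=[CH:5]/[C:9](C)=[CH:7]/N`, a chain with N4 doubly bonded to C5, C5 singly bonded to C9, and C9 doubly bonded to C7. C9 carries a methyl group. C7 carries an amino group. The other partner is `[H][H]`. Now I walk round the ring. Hb-Ha breaks. C7-Ha forms. N4-Hb forms. That makes two new bonds and one broken bond. N4-C5 drops to a single bond. C9-C5 rises to a double bond. C7-C9 drops to a single bond. The product is `C/C(=C/N)CN`. I commit to that bookkeeping.

The geometries come from B3LYP-D3(BJ)/def2-SVP: the saddle point and the minima on both sides were optimised there. Every other level is a single point on those geometries. Three questions stand open. What barrier does the geometry's own level give? What barrier does each single point give? And how far from the first number does each of the others lie?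

What follows is electronic energy at B3LYP-D3(BJ)/def2-SVP in the gas phase wherever nothing else is named, with each barrier counted from the separated molecules. I begin with the geometry's own level, where the calculation assigns this step a 24.9 kcal/mol barrier in electronic energy above the separated molecules at B3LYP-D3(BJ)/def2-SVP in the gas phase.

Now the single points, one functional after another. With the basis set kept, the calculation arrives at a 27.7 kcal/mol barrier in electronic energy above the separated molecules at B3LYP/def2-SVP//B3LYP-D3(BJ)/def2-SVP in the gas phase. The next single point changes functional and basis set, and this step carries a 32.0 kcal/mol barrier in electronic energy above the separated molecules at M06-2X/def2-TZVP//B3LYP-D3(BJ)/def2-SVP in the gas phase. The last one keeps that basis set under another functional, and the saddle point stands at a 30.9 kcal/mol barrier in electronic energy above the separated molecules at ωB97M-V/def2-TZVP//B3LYP-D3(BJ)/def2-SVP in the gas phase.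

Those are the barriers. The third question remains, and I take the levels in the same order. Set against B3LYP-D3(BJ)/def2-SVP, B3LYP/def2-SVP//B3LYP-D3(BJ)/def2-SVP raises the barrier, counted from the separated molecules, by 2.8 kcal/mol, both in electronic energy in the gas phase. I note that and go on. Set against B3LYP-D3(BJ)/def2-SVP, M06-2X/def2-TZVP//B3LYP-D3(BJ)/def2-SVP raises the barrier, counted from the separated molecules, by 7.1 kcal/mol, both in electronic energy in the gas phase. One level is left. Set against B3LYP-D3(BJ)/def2-SVP, ωB97M-V/def2-TZVP//B3LYP-D3(BJ)/def2-SVP raises the barrier, counted from the separated molecules, by 6.0 kcal/mol, both in electronic energy in the gas phase.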